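A: The forecaster could see the two drawn structures, `[H]/N=C1\N=[C:9](C)[O:1][CH:7]1[O:4]C` and `[H]/N=C(C=O)\N=C(\C)OC`, the list of bonds that change, and the method to be used. It could see no energy, no length and no geometry of the saddle point.

B: Then read the structures for me.

A: The reactant is a five-membered ring. C7 carries the ring oxygen O1 and the methoxy oxygen O4. C9 carries a methyl group and is joined to O1 and to a ring nitrogen. In the step C9-O4 forms, C9-O1 breaks and C7-O4 breaks. O1 stays on C7 and ends as the oxygen of an aldehyde. The reacting atoms C7, O4, C9 and O1 form a ring of four atoms at the transition state.

B: How did the forecaster get from there to a barrier?

A: The forecaster reasoned that a methoxy oxygen bridging two carbons at an acute angle should be costly. It thought that the cost would be eased by the neighbours of C7 sharing the positive character there, and it expected the energy change of the step to help as well.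

B: And the lengths?

A: The forecaster argued that C7-O4 should be well stretched, since that oxygen would have to leave C7 to reach C9. It expected C9-O1 to be less advanced, because the ring should open only once the new bond was developing. The forecaster judged that the transition state would sit midway along the path.

B: Now the calculation. Geometry before energy, please.

A: Start with the methoxy bond. The optimised structures have C7-O4 measuring 1.37 Å at the reactant end of the path and C7-O4 measuring 2.12 Å at the transition state. The forecast of 2.05 Å for C7-O4 came out 0.07 Å too short, which counts as a hit.

B: What about the ring bond to O1?

A: There the calculation finds C9-O1 measuring 1.35 Å at the reactant end of the path and C9-O1 measuring 1.56 Å at the transition state. On this length, the forecast of 1.85 Å for C9-O1 came out 0.29 Å too long.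

B: And the bond that forms?

A: The saddle point shows C9-O4 measuring 1.88 Å.

B: How far have the bonds come in bond order?

A: A word on terms: by bond order is meant the Wiberg bond order in the IAO basis, by charge the IAO charge, at B3LYP-D3(BJ)/def2-SVP. C7-O4 stands at 69% of its change in bond order at the transition state, while C9-O1 stands at 36% of its change in bond order. C9-O4 stands at 39% of its change in bond order. On average the three forming and breaking bonds stand at 48% of their change in bond order.

B: Where does that place the saddle point on the path?

A: The blind forecast that the transition state would be central holds: the transition state is central.

B: That leaves the height. What is the convention?

A: For the energies, barriers are counted from the minimum at the reactant end of the path; unless something else is named they are given in electronic energy, in the gas phase, at ωB97M-V/def2-TZVP//B3LYP-D3(BJ)/def2-SVP. The two ends of the path are separated by a reaction energy in electronic energy between the minima at the two ends of the path at ωB97M-V/def2-TZVP//B3LYP-D3(BJ)/def2-SVP in the gas phase that comes to 13.7 kcal/mol. At this level the step is uphill, so the forecaster's guess that the energy change would help does not hold.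

B: And the climb itself?

A: The computed path has a barrier of 75.7 kcal/mol in electronic energy above the minimum at the reactant end of the path at ωB97M-V/def2-TZVP//B3LYP-D3(BJ)/def2-SVP in the gas phase. As to the height, the blind forecast of 38.0 kcal/mol for the barrier in electronic energy above the minimum at the reactant end of the path at ωB97M-V/def2-TZVP//B3LYP-D3(BJ)/def2-SVP in the gas phase came out 37.7 kcal/mol too low.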